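Start with what is drawn: `Fc1cccc(/[CH:6]=[CH:4]/[CH2:8][Si:9](F)(F)F)c1>>Fc1cccc([C@@H:6]([CH:4]=[CH2:8])[Si:9](F)(F)F)c1`. On the left, Si9 carries three fluorine atoms and sits on the methylene carbon C8. C8 is bonded to C4, and C4 is joined by the double bond to C6. C6 carries one hydrogen and the benzene ring, and that ring has a fluorine in the meta position to the chain. On the right, Si9 sits on C6, so C6 holds four different groups: hydrogen, the ring, the silicon group and the vinyl group made of C4 and C8. C8 holds two hydrogens on both sides of the arrow, and C4 and C6 hold one each. No atom is gained or lost, so the two sides are isomers.

As drawn, from left to right, this step is a 1,3-silyl shift of an allylsilane.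

Two bonds to silicon change. Si9-C6 forms and Si9-C8 breaks. In the same step C8-C4 rises to a double bond and C4-C6 drops to a single bond. The chain of C8, C4 and C6 keeps its three carbons, and Si9 goes from one end of it to the other. The three fluorines stay on Si9, and the ring stays on C6.

For what comes next, unless something else is named, barriers are counted from the minimum at the reactant end of the path and given in electronic energy, in the gas phase, at B3LYP-D3(BJ)/def2-SVP. By bond order is meant the Wiberg bond order in the IAO basis, by charge the IAO charge. Along the path the bonds change in one stage.

Now to Si9 and its two carbons, C6 and C8. In the calculation, the point at 1% of the stretch of the path in which the bonds change has an electronic energy at B3LYP-D3(BJ)/def2-SVP in the gas phase of 23.1 kcal/mol above the minimum at the reactant end of the path, with 2.74 Å for Si9-C6 (bond order 0.06), 1.87 Å for Si9-C8 (0.79).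

How far have Si9-C6 and Si9-C8 come at the middle of the stretch? On the computed path, the point at 50% of that stretch has an energy of 46.8 kcal/mol, with 2.23 Å for Si9-C6 (bond order 0.29), 2.18 Å for Si9-C8 (0.35).

The path goes on beyond the point at 50% of that stretch: the energy there is still 41.0 kcal/mol above the minimum at the product end of the path. The calculation gives a reaction energy of 5.8 kcal/mol between the minima at the two ends of the path, in electronic energy at B3LYP-D3(BJ)/def2-SVP in the gas phase.

How high is the barrier for moving Si9 from C8 to C6? The climb comes out as a 47.0 kcal/mol barrier above the minimum at the reactant end of the path, in electronic energy at B3LYP-D3(BJ)/def2-SVP in the gas phase. Beside it stands a 47.2 kcal/mol barrier above the minimum at the reactant end of the path, in electronic energy at ωB97M-V/def2-TZVP//B3LYP-D3(BJ)/def2-SVP in the gas phase.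

Where does the transition state lie? 53% of the stretch of the path in which the bonds change lies before the transition state. Judged by how far the bond changes have come at the transition state, 52% on average (under 40% early, over 60% late), the transition state is central; the per cent of the stretch says where it lies on the way, which is another measure.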